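In `CC[N:9]1C[CH2:6]1>>CC[NH+:9]1C[CH-:6]1`, N9-H6 forms and C6-H6 breaks. In this step, as in every member of its class, a hydrogen-nitrogen bond forms and a carbon-hydrogen bond breaks; the members are steps that start from one molecule, all from two public data sets and recomputed here. For the class it counts which bonds change and which of them share an atom, nothing else in the molecule; no member has more than 9 non-hydrogen atoms. The reactant, `CC[N:9]1C[CH2:6]1`, is an aziridine with an ethyl group on nitrogen: one neutral molecule built on a three-membered ring of one nitrogen and two carbons. N9 is the ring nitrogen. It is bonded to both ring carbons and to the methylene carbon of the ethyl group, and it carries no hydrogen and no formal charge. C6 is one of the two ring methylene carbons, bonded to N9, to the other ring carbon and to two hydrogens, one of which is H6. N9 and C6 are directly bonded neighbours in the ring, and H6 passes from one end of that bond to the other. No partner molecule takes part: the hydrogen that C6 gives up is the one that N9 takes up. In the product, `CC[NH+:9]1[CH-:6]C1`, N9-H6 is the new bond: N9 now bears the former H6 and a formal positive charge, and C6 bears a single hydrogen and a formal negative charge. The net charge of the product is zero.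

Both barriers are electronic energies in the gas phase, counted from the minimum at the reactant end of the path, on geometries from B3LYP-D3(BJ)/def2-SVP. From B3LYP/def2-SVP to B3LYP-D3(BJ)/def2-SVP this step's barrier goes from 68.9 kcal/mol to 68.4 kcal/mol: by -0.5 kcal/mol. In its class, 223 steps computed alike, the same change comes to -0.2 kcal/mol in the median and to between -0.6 kcal/mol and +0.2 kcal/mol in eight of ten: this step lies inside that span. In the median the class hardly moves, by -0.2 kcal/mol: what matters is the allowance; what carries over to a next step computed alike is the barrier at B3LYP/def2-SVP plus the class's median, with an allowance of 0.4 kcal/mol, as an estimate of the barrier at B3LYP-D3(BJ)/def2-SVP: it held in eight of ten or more of these steps. Left as it stands, this step's 68.9 kcal/mol at B3LYP/def2-SVP lies 0.5 kcal/mol from its barrier at B3LYP-D3(BJ)/def2-SVP; the sum with the median, 68.7 kcal/mol, is 0.3 kcal/mol off, within the allowance. This step is itself among the 223 steps counted.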